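On the left of `F[c:8]1nc[cH:6][n:3][n:1]1.COc1cccc(C[C:7]#[CH:2])c1>>COc1cccc(C[c:7]2[c:8](F)nc[cH:6][cH:2]2)c1.[N:3]#[N:1]`, a fluorine sits on C8 of the six-membered ring, and C8 is bonded to N1. C6 carries a hydrogen and is bonded to N3, and N1 and N3 are bonded to each other. In the alkyne, C2 is the end carbon and carries a hydrogen, while C7 carries a methylene group that links it to a benzene ring with a methoxy group.

Which bonds must change? Reading across the arrow, C8-C7 and C6-C2 form, C8-N1 and N3-C6 break, and N1 and N3 leave as dinitrogen. The fluorine stays on C8 and the methylene group stays on C7.

Where do the geometries come from, and does anything stop between the two sides? The saddle point and the minima on both sides were optimised at B3LYP-D3(BJ)/def2-SVP. The step drawn here, read from left to right, is a Diels-Alder reaction of a triazine or pyridazine with an alkyne in which dinitrogen leaves in the same kinetic step. From the saddle point the path followed at this level leads down to the aromatic ring and dinitrogen and passes the bicyclic adduct's geometry without stopping at a minimum.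

How high is that saddle point above the two starting molecules, and how much energy does the whole step release? The level is B3LYP-D3(BJ)/def2-SVP in the gas phase, the energies are given in electronic energy and a barrier is counted from the separated molecules, unless something else is named. The calculation gives a 17.1 kcal/mol barrier in electronic energy above the separated molecules at B3LYP-D3(BJ)/def2-SVP in the gas phase. Across the arrow it has a reaction energy of -101.6 kcal/mol in electronic energy between the separate, relaxed molecules of the two sides at B3LYP-D3(BJ)/def2-SVP in the gas phase.

What do other levels give for these structures? Each of them is a single point on the geometries above. One such single point yields a 16.0 kcal/mol barrier in electronic energy above the separated molecules at B3LYP-D3(BJ)/6-31G(d)//B3LYP-D3(BJ)/def2-SVP in the gas phase. Across the arrow stands a reaction energy of -102.1 kcal/mol in electronic energy between the separate, relaxed molecules of the two sides at B3LYP-D3(BJ)/6-31G(d)//B3LYP-D3(BJ)/def2-SVP in the gas phase. Set against B3LYP-D3(BJ)/def2-SVP, B3LYP-D3(BJ)/6-31G(d)//B3LYP-D3(BJ)/def2-SVP lowers the barrier, counted from the separated molecules, by 1.1 kcal/mol; both barriers are in electronic energy in the gas phase.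

And the next level? Its single point brings a 23.3 kcal/mol barrier in electronic energy above the separated molecules at M06-2X/def2-TZVP//B3LYP-D3(BJ)/def2-SVP in the gas phase. For the whole step there is a reaction energy of -100.7 kcal/mol in electronic energy between the separate, relaxed molecules of the two sides at M06-2X/def2-TZVP//B3LYP-D3(BJ)/def2-SVP in the gas phase. Set against B3LYP-D3(BJ)/def2-SVP, M06-2X/def2-TZVP//B3LYP-D3(BJ)/def2-SVP raises the barrier, counted from the separated molecules, by 6.2 kcal/mol; both barriers are in electronic energy in the gas phase.

A last single point remains. Here the saddle point comes out with a 23.2 kcal/mol barrier in electronic energy above the separated molecules at ωB97X-D/6-311+G(d,p)//B3LYP-D3(BJ)/def2-SVP in the gas phase. Between the two sides stands a reaction energy of -102.4 kcal/mol in electronic energy between the separate, relaxed molecules of the two sides at ωB97X-D/6-311+G(d,p)//B3LYP-D3(BJ)/def2-SVP in the gas phase. Set against B3LYP-D3(BJ)/def2-SVP, ωB97X-D/6-311+G(d,p)//B3LYP-D3(BJ)/def2-SVP raises the barrier, counted from the separated molecules, by 6.1 kcal/mol; both barriers are in electronic energy in the gas phase.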